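How high is the barrier of the step `C1[C@H]2C(=O)NC(=O)[C@H]2N(Nc2ccc(cc2Cl)Cl)[C@H](C=1)[C@@H]([C@H]1CCC=CC1)[OH:3].C[C:4]([n+:5]1ccn(c1)C)=O.O=[C:6](C)[O-:7]>>[C@H]([O:3][C:4](=O)C)([C@H]1C=C[C@H]2C(NC(=O)[C@H]2N1Nc1ccc(Cl)cc1Cl)=O)[C@H]1CCC=CC1.[C:6](=O)(C)[OH:7].c1n(C)c[n:5]c1`, and how long are O3-H3 and H3-O7 at its transition state?

The forecaster reasoned that C4 should be very electrophilic because the cationic ring should be an excellent leaving group, and it expected that ring to withdraw strongly from the carbonyl. The forecaster was shown the drawings, the bonds that change, the method and the questions, and no number. In the gas phase the forecaster expected the reactants to lie as a tight ion pair with acetate held near the cation. It reasoned that this pair should be strongly bound because charge separation would be unscreened. Reaching a near-tetrahedral geometry at C4 should cost some energy, and reorganising the ion pair should cost something too. Pulling the charge of acetate away from the cation should add a further cost. The forecaster guessed the barrier from this balance.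

The forecaster reasoned that an alcohol should be much less acidic than acetic acid in the gas phase, so acetate alone would not strip H3. It expected the acidity of O3 to rise sharply as O3 bonded to the cationic carbon. The forecaster pictured H3 close to shared between O3 and O7, with H3-O7 slightly shorter than O3-H3.

As drawn, O3 carries H3 in the substrate, C4 is the acetyl carbon on the positively charged ring nitrogen N5, and O7 is the negatively charged oxygen of the acetate. In the products, O3-C4 is the new bond of the ester group, the former H3 stands on O7 in acetic acid, and N5 is a neutral ring nitrogen of methylimidazole. The step is an acyl transfer from an acyl imidazolium ion to an alcohol, with a carboxylate taking the proton.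

The neural network potential OrbMol v2 supplied the geometries and energies. The potential mimics ωB97M-V with def2-TZVPD. A small network trained on similar steps at the potential's target DFT level corrected each electronic energy. Gas-phase electronic energy is meant, counted from the minimum at the start of the path; at the start of the path the molecules form one complex.

For the step as drawn, the calculation shows an 11.0 kcal/mol barrier; the blind guess of 10.0 kcal/mol for the barrier proved 1.0 kcal/mol too low. The barrier is counted from a single conformer and arrangement of the partners, and a lower one is not ruled out.

The Wiberg bond orders are those of GFN2-xTB. At the acetyl carbon, the optimised structures have an O3-C4 separation of 1.38 Å at the path's end and C4-N5 measuring 1.46 Å at the path's reactant end. Between these two pictures stands the saddle structure, with O3-C4 of length 2.02 Å at the saddle and C4-N5 measuring 1.51 Å at the saddle point. Those two bonds carry a bond order of 0.31 for O3-C4 and a bond order of 0.83 for C4-N5. Around H3 and O7, the computation shows a bond order of 0.23 for O3-H3, a bond order of 0.59 for H3-O7 and a bond order of 1.28 for C6-O7.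

On the alcohol side of the proton, the computed geometry has O3-H3 measuring 1.01 Å in the path's first minimum. Against that comes O3-H3 measuring 1.38 Å at the transition state; the forecast of 1.22 Å for O3-H3 ended up 0.16 Å too short. On the acetate side, the calculation places H3-O7 measuring 0.98 Å at the path's product end. Beside that stands H3-O7 measuring 1.09 Å in the transition structure; the forecast of 1.20 Å for H3-O7 was 0.11 Å too long. Electronic energies include no zero-point energy, while a hydrogen moves in this step. At the end of this path the imidazole has left the carbon; a shallow tetrahedral adduct on the way is not ruled out at the reference level.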